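Bonds to settle in `CC(=O)[C@H:9]1[C:1](=O)[O:3][C:8]1=C(C)C>>CC(=O)[CH:9]=[C:1]=O.CC(C)=[C:8]=[O:3]`: C9-C8 and C1-O3 have to break, and C9-C1 and O3-C8 have to become double bonds. As drawn, from left to right, this step is a [2+2] cycloreversion of a 4-alkylidene beta-lactone to two ketenes.

Reactant, read off the left side of the arrow. The ring has four members, C9, C1, O3 and C8 in that order, with C8 bonded back to C9. C1 is the lactone carbonyl carbon: it holds an exocyclic oxygen by a double bond and is tied to the ring oxygen O3, so C1-O3 is the ester single bond of the ring. O3 links C1 to C8 and bears nothing else. C8 is the alkylidene carbon of the name: it has no hydrogen, and it has a double bond to an exocyclic carbon that bears two methyl groups. C9 is the tetrahedral ring carbon: it bears one hydrogen and an acetyl group, and it is the one stereocentre as drawn.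

The four ring bonds split into two pairs. C9-C8 and C1-O3 share no atom, and both break. C9-C1 and O3-C8 share no atom either, and each rises to a double bond. The acetyl group, the exocyclic oxygen on C1 and the exocyclic double bond at C8 stand outside the list of changing bonds.

One molecule gives two, and what is new in them is a ketene unit in each. In `CC(=O)[CH:9]=[C:1]=O`, C9 now has a double bond to C1 and bears its hydrogen and the acetyl group, and C1 has two double bonds, one to each neighbour. In `CC(C)=[C:8]=[O:3]`, the former ring oxygen O3 is the ketene oxygen, with a double bond to C8, and C8 has two double bonds as well.

Counted from the reactant at its lowest located minimum; in this class one molecule passes through the saddle point; all at B3LYP-D3(BJ)/def2-SVP, geometries and harmonic frequencies too, as an ideal gas at 298.15 K and 1 atm. Added here are the changes in zero-point energy and thermal enthalpy and the entropy term, which is minus the temperature times the change in entropy. In electronic energy 49.0 kcal/mol, in free energy 45.3 kcal/mol: this reaction's correction comes to -3.7 kcal/mol. The entropy term alone comes to -1.0 kcal/mol: a single molecule keeps its translation and nearly all its rotation on the way to the saddle point. 55 reactions of the class are counted: their median correction is -3.2 kcal/mol, and four of five run from -3.7 kcal/mol to -2.8 kcal/mol; here it lies at the lower end of that range. What to try on a further reaction of the class: take off 3.2 kcal/mol, allow a margin of 0.5 kcal/mol; at least four cases in five stayed inside that. 49.0 kcal/mol less 3.2 kcal/mol leaves 45.8 kcal/mol; computed: 45.3 kcal/mol; the gap, 0.5 kcal/mol, lies inside the margin.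

How often such an estimate holds was counted on some computed cases of the class; for further cases it may hold less often.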